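Which bonds have to be made and broken when this reaction runs from left to right: `C1CC([C@@H:5]2[CH:8]=[CH:9][CH2:3]2)C1>>C1CC(/[CH:5]=[CH:8]/[CH:9]=[CH2:3])C1`?

As drawn, from left to right, this step is an electrocyclic ring opening of a cyclobutene.

One bond has to break: C5-C3 breaks, the ring bond between the substituted carbon C5 and the methylene carbon C3. No bond forms between two atoms that are unbonded in the reactant. The three other changes concern bonds that are already there. C5-C8 rises to a double bond. C9-C3 rises to a double bond. C8-C9 drops to a single bond.

Now the atoms that carry these changes. The reactant is a cyclobutene with a cyclobutyl group as its one substituent, a hydrocarbon of eight carbons and twelve hydrogens with no formal charge. The unsaturated ring runs through C5, C8, C9 and C3 in that order. C5 bears the cyclobutyl group and one hydrogen; with its four different groups it is a stereocentre, drawn with one defined configuration. C8 and C9 are the two alkene carbons of the reactant, and each bears one hydrogen. C3 bears two hydrogens and has no substituent. The cyclobutyl group is a saturated four-membered ring of its own, joined to C5 through its one methine carbon by a single bond on both sides of the arrow. No bond inside that ring changes. No hydrogen changes its carbon either.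

The product is an isomer of the reactant in which the unsaturated ring is gone. What is new in it is a diene: its double bonds are C5-C8 and C9-C3, with C8-C9 the single bond between them. C5-C8 is drawn E, with the cyclobutyl group on C5 and C9 on C8 on opposite sides. C5 now bears the cyclobutyl group and one hydrogen and is no stereocentre, and C3 is a methylene end of the chain.

Both barriers count from the reactant at its lowest located minimum, at B3LYP-D3(BJ)/def2-SVP, with geometries and harmonic frequencies of that level, as an ideal gas at 298.15 K and 1 atm; in this class one molecule passes through the saddle point. A Gibbs free energy of activation adds to the electronic barrier the changes in zero-point energy, thermal enthalpy and, times minus the temperature, entropy. In electronic energy 33.1 kcal/mol, in free energy 30.6 kcal/mol: this reaction's correction comes to -2.5 kcal/mol. By itself the entropy term is -0.8 kcal/mol: on one molecule's way to the saddle point, translation and nearly all rotation stay as they were. Four in five of 208 counted reactions of the class show a correction from -2.5 kcal/mol to -1.3 kcal/mol, median -1.8 kcal/mol; here it lies at the lower end of that range. For a further reaction of the class: its electronic barrier less 1.8 kcal/mol, margin 0.7 kcal/mol: enough in at least four of five counted reactions. For this reaction the median correction gives 31.3 kcal/mol, the computed barrier 30.6 kcal/mol: a gap of 0.7 kcal/mol, inside the margin.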